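`C/[CH:3]=[CH:7]/C.O=[CH:8][NH:4]O`

Notes to self on the bonds that have to change. C7-C8 forms and C3-N4 forms, while N4-C8 breaks. C7-C3, drawn double in the alkene, drops to a single bond. The whole step is `C/[CH:3]=[CH:7]/C.O=[CH:8][NH:4]O>>C[CH:3]([CH:7](C)[CH:8]=O)[NH:4]O`.

Reading the structures: the alkene is `C/[CH:3]=[CH:7]/C`, with a methyl group on each of C3 and C7. The other molecule is `O=[CH:8][NH:4]O`, in which N4 carries a hydroxyl group and is bonded to the formyl carbon C8. In the product `C[CH:3]([CH:7](C)[CH:8]=O)[NH:4]O` the formyl group sits on C7 and the nitrogen with its hydroxyl group sits on C3. So the amide link is cut and its two ends are added across the alkene carbons.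

At the saddle point the reacting atoms C3, C7, C8 and N4 form a ring of four atoms. The saddle point and the minima on both sides were optimised at B3LYP-D3(BJ)/def2-SVP in the gas phase; any other level is a single point on those geometries.

Questions to keep open. How high is the barrier for this step at the level of the geometries? What does the same level give once its dispersion term is left out? What does the remaining level, with another basis set as well, give?

Convention for these notes: unless something else is named, an energy here is an electronic energy at B3LYP-D3(BJ)/def2-SVP in the gas phase, and a barrier is counted from the separated molecules.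

For the level of the geometries, the calculation finds a barrier in electronic energy above the separated molecules at B3LYP-D3(BJ)/def2-SVP in the gas phase that comes to 39.0 kcal/mol.

Next level, same basis set, with a barrier in electronic energy above the separated molecules at B3LYP/def2-SVP//B3LYP-D3(BJ)/def2-SVP in the gas phase that comes to 45.7 kcal/mol. As for the shift, set against B3LYP-D3(BJ)/def2-SVP, B3LYP/def2-SVP//B3LYP-D3(BJ)/def2-SVP raises the barrier, counted from the separated molecules, by 6.7 kcal/mol, both in electronic energy in the gas phase.

Then the third level, where the single points yield a barrier in electronic energy above the separated molecules at ωB97M-V/def2-TZVP//B3LYP-D3(BJ)/def2-SVP in the gas phase that comes to 42.9 kcal/mol. Its shift for my records: set against B3LYP-D3(BJ)/def2-SVP, ωB97M-V/def2-TZVP//B3LYP-D3(BJ)/def2-SVP raises the barrier, counted from the separated molecules, by 3.9 kcal/mol, both in electronic energy in the gas phase.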